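Who sits where in `CC(=O)[N-:6][N+:3](C)=[CH2:4].C[C:1]#[C:2]Br>>CC(=O)[N:6]1[N:3](C)[CH2:4][C:2](Br)=[C:1]1C`: N6 carries an acetyl group and a formal negative charge, N3 next to it carries a methyl group and a formal positive charge, and C4 is a methylene end, double-bonded to N3. On the other molecule, C1 carries a methyl group and C2 carries a bromine, with a triple bond between them. The step drawn here, read from left to right, is a 1,3-dipolar cycloaddition of an azomethine imine to an alkyne.

Two bonds form. C4-C2 joins the methylene carbon to the bromine-bearing alkyne carbon, and N6-C1 joins the acetyl-bearing nitrogen to the methyl-bearing alkyne carbon. C4-N3 drops to a single bond. C2-C1 is a double bond in the drawn product. The product is a five-membered ring of N6, N3, C4, C2 and C1. Each nitrogen there has three single bonds and no formal charge. C4 is a ring methylene, and the bromine stands on a ring alkene carbon.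

Every barrier is taken from the separated molecules; the barriers told here are electronic energies, all at B3LYP-D3(BJ)/def2-SVP; a solvent model enters by single points alone, on the geometries optimised in the gas phase. This step's barrier is 6.6 kcal/mol in the gas phase and 9.0 kcal/mol in a conductor-like polarizable continuum model of acetonitrile, a shift of +2.4 kcal/mol with the change of medium. In the class as counted, 187 steps, the shifts centre on a median of +3.1 kcal/mol, with eight of ten inside +1.7 kcal/mol to +5.7 kcal/mol; this step, itself counted, lies within that span. Where a further step of this class comes in, add 3.1 kcal/mol to the value in the gas phase, and the result estimates that step's barrier in the conductor-like model of acetonitrile, plus or minus 2.6 kcal/mol, the farthest that the span runs from its median; the margin takes up the spread of the shift: how near a continuum model comes to a real solvent is another matter; at 2.6 kcal/mol the margin is over half of the median's 3.1 kcal/mol: the rule says which way the barrier shifts rather than how far. Carried out on this step, the rule gives 6.6 kcal/mol plus 3.1 kcal/mol, that is 9.7 kcal/mol, and the calculation in the conductor-like model of acetonitrile has 9.0 kcal/mol, a distance of 0.7 kcal/mol, inside the margin; had nothing been added, 2.4 kcal/mol would lie between the two.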